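What has to be known first is which groups sit at the reacting atoms, and the drawing answers that: `c1ccc([C:5]#[N+:1][S-:8])cc1.Fc1cccc([CH:3]=[CH2:2])c1>>Fc1cccc([C@@H:3]2[C:5](c3ccccc3)=[N:1][S:8][CH2:2]2)c1`. A phenyl ring sits on C5. N1 stands next to C5 and carries the positive formal charge, and S8, bonded to N1, carries the negative one. In the alkene, C3 bears a phenyl ring with fluorine in the meta position, and C2 is a methylene end. Two bonds form, C5-C3 and S8-C2, and the product holds a five-membered ring with sulfur and nitrogen side by side. C3-C2 drops to a single bond, and C5-N1 is drawn triple on the left and double on the right. The step drawn here, read from left to right, is a 1,3-dipolar cycloaddition of a nitrile sulfide to an alkene.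

Where do the structures behind any energy come from? The saddle point and the minima on both sides were optimised at B3LYP-D3(BJ)/def2-SVP; B3LYP/6-31G(d) and M06-2X/6-311+G(d,p) are single points on those geometries. Two things stay open. How high is the barrier of this step, and what difference does each of these other levels make to it? One convention comes first: unless the sentence names something else, read every energy as electronic energy at B3LYP-D3(BJ)/def2-SVP in the gas phase and every barrier as measured from the separated molecules.

Take the difference first, level by level. What does B3LYP/6-31G(d) do to the barrier? From B3LYP-D3(BJ)/def2-SVP to B3LYP/6-31G(d)//B3LYP-D3(BJ)/def2-SVP the barrier, counted from the separated molecules, rises by 14.3 kcal/mol; both barriers are in electronic energy in the gas phase. And what of the remaining level? From B3LYP-D3(BJ)/def2-SVP to M06-2X/6-311+G(d,p)//B3LYP-D3(BJ)/def2-SVP the barrier, counted from the separated molecules, rises by 3.2 kcal/mol; both barriers are in electronic energy in the gas phase.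

A shift leaves open where the barrier itself stands, and that still has to be asked. In the calculation, the base of both shifts is a barrier that comes to 2.2 kcal/mol above the separated molecules, in electronic energy at B3LYP-D3(BJ)/def2-SVP in the gas phase. Next stands a barrier that comes to 16.5 kcal/mol above the separated molecules, in electronic energy at B3LYP/6-31G(d)//B3LYP-D3(BJ)/def2-SVP in the gas phase. Then comes a barrier that comes to 5.4 kcal/mol above the separated molecules, in electronic energy at M06-2X/6-311+G(d,p)//B3LYP-D3(BJ)/def2-SVP in the gas phase.

One question is left: how do the two sides of the drawn reaction stand to each other once the ring is closed? The calculation finds a -42.2 kcal/mol reaction energy between the separate, relaxed molecules of the two sides, in electronic energy at B3LYP-D3(BJ)/def2-SVP in the gas phase. Beside it stands a -31.9 kcal/mol reaction energy between the separate, relaxed molecules of the two sides, in electronic energy at B3LYP/6-31G(d)//B3LYP-D3(BJ)/def2-SVP in the gas phase. The remaining level brings a -46.2 kcal/mol reaction energy between the separate, relaxed molecules of the two sides, in electronic energy at M06-2X/6-311+G(d,p)//B3LYP-D3(BJ)/def2-SVP in the gas phase.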